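`c1coc(/[CH:8]=[CH:2]/[CH:7]=[CH2:1])c1.COC(=O)C[CH:5]=[O:9]`

The terminal methylene carbon C1 stands at one end of a conjugated chain of four carbons, and a furan ring sits on C8 at the other end. The partner is an aldehyde: its carbonyl carbon C5 carries a methylene group that bears a methyl ester, and O9 is the carbonyl oxygen. The reaction as drawn is `c1coc(/[CH:8]=[CH:2]/[CH:7]=[CH2:1])c1.COC(=O)C[CH:5]=[O:9]>>COC(=O)C[C@@H:5]1[CH2:1][CH:7]=[CH:2][C@@H:8](c2ccco2)[O:9]1`.

As drawn, from left to right, this step is a hetero-Diels-Alder reaction of a diene with a heterodienophile.

Read from the drawing, C1-C5 forms and C8-O9 forms, so a six-membered ring closes with O9 in it. C7-C2 rises to a double bond. C1-C7 drops to a single bond, C2-C8 drops to a single bond, and C5-O9 drops to a single bond.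

The forecaster reasoned that the ester-bearing methylene would lower the carbonyl energy a little. The forecaster judged that neither partner was strongly activated in the sense of a catalysed reaction, so that the barrier should stay in the range of an uncatalysed cycloaddition between a moderately activated diene and a carbonyl dienophile. For the overall energy, the forecaster reasoned that two pi bonds would become two sigma bonds, one of them a carbon-oxygen bond. The diene would also lose its conjugation with the furan ring. The strong carbonyl pi bond should make the step less exothermic than an all-carbon cycloaddition, but the forecaster concluded that electronic energy would still favour the cyclic adduct.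

Now to the calculation. Unless something else is named, an energy here is an electronic energy at ωB97M-V/def2-TZVP on geometries from B3LYP-D3(BJ)/def2-SVP in the gas phase and a barrier is counted from the separated molecules. For the saddle point of this step, the calculation arrives at a barrier of 22.0 kcal/mol in electronic energy above the separated molecules at ωB97M-V/def2-TZVP//B3LYP-D3(BJ)/def2-SVP in the gas phase. The blind forecast of 25.0 kcal/mol for the barrier in electronic energy above the separated molecules at ωB97M-V/def2-TZVP//B3LYP-D3(BJ)/def2-SVP in the gas phase lies 3.0 kcal/mol over the calculated value.

With the saddle point and the minima on both sides kept as optimised at B3LYP-D3(BJ)/def2-SVP, the barrier in electronic energy above the separated molecules in the gas phase comes to 15.3 kcal/mol at B3LYP-D3(BJ)/def2-SVP, 20.7 kcal/mol at B3LYP-D3(BJ)/def2-TZVP, 17.9 kcal/mol at PBE0-D3(BJ)/def2-TZVP and 22.0 kcal/mol at ωB97M-V/def2-TZVP. Two shifts come next. In the first, set against B3LYP-D3(BJ)/def2-SVP, B3LYP-D3(BJ)/def2-TZVP//B3LYP-D3(BJ)/def2-SVP raises the barrier, counted from the separated molecules, by 5.4 kcal/mol; both barriers are in electronic energy in the gas phase. In the second, set against B3LYP-D3(BJ)/def2-SVP, PBE0-D3(BJ)/def2-TZVP//B3LYP-D3(BJ)/def2-SVP raises the barrier, counted from the separated molecules, by 2.6 kcal/mol; both barriers are in electronic energy in the gas phase.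

What remains is where the step leads. The path has a reaction energy that comes to -18.4 kcal/mol in electronic energy between the minima at the two ends of the path at ωB97M-V/def2-TZVP//B3LYP-D3(BJ)/def2-SVP in the gas phase. The step also has a reaction energy that comes to -11.9 kcal/mol in electronic energy between the minima at the two ends of the path at B3LYP-D3(BJ)/def2-SVP in the gas phase. The two sides show a reaction energy that comes to -26.1 kcal/mol in electronic energy between the separate, relaxed molecules of the two sides at ωB97M-V/def2-TZVP//B3LYP-D3(BJ)/def2-SVP in the gas phase. The blind forecast of -20.0 kcal/mol for the reaction energy in electronic energy between the separate, relaxed molecules of the two sides at ωB97M-V/def2-TZVP//B3LYP-D3(BJ)/def2-SVP in the gas phase lies 6.1 kcal/mol over the calculated value.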